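Notes to self on the fork from `[H]/[N:8]=[N:1]\[C:9](C)=[C:4](O)[OH:7]`. Start with the bonds. On path 1 the N8-H7 bond forms and the O7-H7 bond breaks: H7 leaves the hydroxyl oxygen O7 and ends up on the terminal nitrogen N8. Along with that, C4-O7 rises to a double bond, C4-C9 drops to a single bond, C9-N1 rises to a double bond, and N1-N8 drops to a single bond. The product is `C/[C:9](=[N:1]/[NH2:8])[C:4](=[O:7])O`, an open chain with a carboxylic acid group. On path 2 no hydrogen moves. The one new bond is C4-N8, which forms between the carbon that carries both hydroxyl groups and the terminal nitrogen. Here too C4-C9 drops to a single bond, C9-N1 rises to a double bond, and N1-N8 drops to a single bond. The product `C[C:9]1=[N:1][NH:8][C:4]1(O)O` is a ring of four atoms, with both hydroxyl groups still on C4.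

What the two paths share is the shift of double bonds along the chain C4, C9, N1, N8. What differs is the partner that N8 picks up: H7 on path 1, C4 on path 2. The reacting atoms form a ring of six atoms at the transition state of path 1 and a ring of four atoms at that of path 2.

Questions to carry forward. How far has H7 travelled at the saddle point of path 1, and which of its two bonds has changed further? Where along each path does the transition state sit? How high is each barrier from the common starting minimum, and what does each product side give back?

A convention before anything on bonds and charges: by bond order is meant the Wiberg bond order in the IAO basis, by charge the IAO charge, at B3LYP-D3(BJ)/def2-SVP. For the hydrogen transfer, at the transition state of path 1, O7-H7 and N8-H7 are about equally far along, and on average the two forming and breaking bonds stand at 42% of their change in bond order at the transition state of path 1. The whole set of changing bonds comes with a synchronicity of 0.98 at the transition state of path 1. The three atoms of the transfer carry a charge of 0.30 e on H7 at the transition state of path 1, a charge of -0.43 e on O7 and a charge of -0.46 e on N8. For the ring closure the two atoms that join carry a charge of 0.39 e on C4 at the transition state of path 2 and a charge of -0.45 e on N8. As for position along the path, the transition state is central in both paths.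

Now the energies, and the convention for them: energies are given in electronic energy at ωB97M-V/def2-TZVP//B3LYP-D3(BJ)/def2-SVP in the gas phase, unless something else is named, and a barrier is counted from the minimum at the reactant end of the path. Product sides next: the reaction energy in electronic energy between the minima at the two ends of the path at ωB97M-V/def2-TZVP//B3LYP-D3(BJ)/def2-SVP in the gas phase on path 1, -40.9 kcal/mol, is lower than that on path 2, -7.8 kcal/mol.

Then the barriers, both counted from the same reactant minimum. In the calculation, going from path 1 to path 2 raises the barrier in electronic energy above the minimum at the reactant end of the path at ωB97M-V/def2-TZVP//B3LYP-D3(BJ)/def2-SVP in the gas phase by 19.1 kcal/mol, from 14.9 kcal/mol to 34.0 kcal/mol. The verdict on the fork: path 1 is favoured over path 2, of the paths computed.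

Last, a check at the level of the geometries themselves. Path 1 has a barrier of 11.7 kcal/mol in electronic energy above the minimum at the reactant end of the path at B3LYP-D3(BJ)/def2-SVP in the gas phase on path 1. Path 2 has a barrier of 34.0 kcal/mol in electronic energy above the minimum at the reactant end of the path at B3LYP-D3(BJ)/def2-SVP in the gas phase on path 2.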